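The question is what each level of theory gives for the barrier and the reaction energy of the step `C[N+:4](C)(C)[N-:1][C:2](=[O:7])[c:3]1ccccc1Cl>>C[N:4](C)C.Clc1cccc[c:3]1[N:1]=[C:2]=[O:7]`.

The answer starts at the two nitrogens. N4 carries three methyl groups and a formal positive charge, and it is bonded to N1, which has a formal negative charge. N1 is also bonded to the acyl carbon C2, which holds O7 by a double bond. C2 carries the benzene ring through C3, and the ring carbon next to C3 bears a chlorine atom. The two formal charges sit on neighbouring atoms, and the product side as drawn has neither of them.

The step drawn here, read from left to right, is a Curtius-type rearrangement of an N-acyl aminimide, the carbon group passing from the acyl carbon to nitrogen as the tertiary amine leaves.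

Reading the two sides against each other, C3-N1 forms, C3-C2 breaks and N1-N4 breaks, and C2-N1 rises to a double bond. In the product, N1 stands between the ring and C2, and C2 still holds O7.

The saddle point of this step and the minima on both sides were optimised at B3LYP-D3(BJ)/def2-SVP in the gas phase, and every other level here is a single point on those geometries. Two things are open. What does each other level do to the barrier? And how high is the barrier at each level? Unless something else is named, an energy here is an electronic energy at B3LYP-D3(BJ)/def2-SVP in the gas phase, and a barrier is counted from the reactant at its lowest located minimum.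

Four other levels stand beside the level of the geometries, and their shifts come first. Taking them in turn, in electronic energy in the gas phase, the change from B3LYP-D3(BJ)/def2-SVP to B3LYP/def2-SVP//B3LYP-D3(BJ)/def2-SVP lowers the barrier, counted from the reactant at its lowest located minimum, by 1.9 kcal/mol. Next, in electronic energy in the gas phase, the change from B3LYP-D3(BJ)/def2-SVP to PBE0-D3(BJ)/def2-TZVP//B3LYP-D3(BJ)/def2-SVP raises the barrier, counted from the reactant at its lowest located minimum, by 1.3 kcal/mol. Of the remaining two, in electronic energy in the gas phase, the change from B3LYP-D3(BJ)/def2-SVP to ωB97M-V/def2-TZVP//B3LYP-D3(BJ)/def2-SVP raises the barrier, counted from the reactant at its lowest located minimum, by 4.6 kcal/mol. Finally, in electronic energy in the gas phase, the change from B3LYP-D3(BJ)/def2-SVP to ωB97X-D/6-311+G(d,p)//B3LYP-D3(BJ)/def2-SVP raises the barrier, counted from the reactant at its lowest located minimum, by 3.7 kcal/mol.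

With the shifts stated, what are the barriers themselves? With the saddle point and the minima on both sides kept as optimised at B3LYP-D3(BJ)/def2-SVP, the barrier in electronic energy above the reactant at its lowest located minimum in the gas phase comes to 30.3 kcal/mol at B3LYP-D3(BJ)/def2-SVP, 28.4 kcal/mol at B3LYP/def2-SVP, 31.6 kcal/mol at PBE0-D3(BJ)/def2-TZVP, 34.9 kcal/mol at ωB97M-V/def2-TZVP and 34.0 kcal/mol at ωB97X-D/6-311+G(d,p).

What does each level give for the whole step, from the reactant to the two separate products? The step has a reaction energy of -23.6 kcal/mol in electronic energy between the separate, relaxed molecules of the two sides at B3LYP-D3(BJ)/def2-SVP in the gas phase. Beside it stands a reaction energy of -31.4 kcal/mol in electronic energy between the separate, relaxed molecules of the two sides at B3LYP/def2-SVP//B3LYP-D3(BJ)/def2-SVP in the gas phase. The calculation then gives a reaction energy of -21.6 kcal/mol in electronic energy between the separate, relaxed molecules of the two sides at PBE0-D3(BJ)/def2-TZVP//B3LYP-D3(BJ)/def2-SVP in the gas phase. Next comes a reaction energy of -19.8 kcal/mol in electronic energy between the separate, relaxed molecules of the two sides at ωB97M-V/def2-TZVP//B3LYP-D3(BJ)/def2-SVP in the gas phase. The final entry is a reaction energy of -20.8 kcal/mol in electronic energy between the separate, relaxed molecules of the two sides at ωB97X-D/6-311+G(d,p)//B3LYP-D3(BJ)/def2-SVP in the gas phase.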